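`COC(=O)C[C:2]#[N+:5][S-:7].c1coc([C:1]#[CH:8])c1>>COC(=O)C[c:2]1[n:5][s:7][cH:8][c:1]1-c1ccco1`

`Fc1ccccc1[C:2]#[N+:5][S-:7].c1coc([C:1]#[CH:8])c1>>Fc1ccccc1-[c:2]1[n:5][s:7][cH:8][c:1]1-c1ccco1`

The two reactions shown share their class: either one, taken from left to right as drawn, is a 1,3-dipolar cycloaddition of a nitrile sulfide to an alkyne.

Same in both reactions: the alkyne partner, with a furan ring on C1 and a hydrogen on C8, and the three-atom chain C2, N5, S7 of the nitrile sulfide. On the left-hand side of each stand two molecules, the nitrile sulfide and the alkyne. There C2 is triple-bonded to N5, N5 carries a formal plus charge, S7 a formal minus charge, and C1 is triple-bonded to C8. On the right-hand side stands one molecule, with a five-membered ring running C2, N5, S7, C8, C1 and no formal charges. In both members the right-hand side has two bonds that the left-hand side lacks: C2-C1 and S7-C8 are new. No pair of bonded atoms comes apart, but C2-N5 and C1-C8 are gone as triple bonds; each is a ring bond on the right.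

The one changed group sits on C2. In the (methoxycarbonyl)methyl member it is a methylene carbon bonded to C2 and carrying the methyl ester. In the 2-fluorophenyl member it is a benzene ring bonded to C2 through one ring carbon, with fluorine on the neighbouring ring carbon. On either side the group stands directly on an atom whose bonds change: on the left on C2 at the end of the chain, on the right on C2 with N5 and C1 as its ring neighbours.

Reaction energies are ranked with their signs, the more negative being the lower, and not ranked at 1.0 kcal/mol or less apart; either member's reaction energy is a difference between the separate, relaxed molecules of the two sides: right-hand side less left-hand side; neither the level nor the medium changes: each number is a reaction energy at B3LYP-D3(BJ)/def2-SVP in the gas phase; the same structures, optimised at B3LYP-D3(BJ)/def2-SVP, are used for both kinds of energy, and the harmonic frequencies come from that level; free energy is meant at 298.15 K, with each molecule as an ideal gas at 1 atm; a product that is one molecule has less free motion than the two reactants had, and only the free energy counts that loss of entropy.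

The reaction energies in electronic energy are -85.7 kcal/mol (the (methoxycarbonyl)methyl member) and -79.8 kcal/mol (the 2-fluorophenyl member); the two differ by 5.9 kcal/mol, with the (methoxycarbonyl)methyl member the lower.

In free energy the (methoxycarbonyl)methyl member shows a reaction energy of -66.8 kcal/mol, the 2-fluorophenyl member one of -61.7 kcal/mol; the two differ by 5.1 kcal/mol, with the (methoxycarbonyl)methyl member the lower.

The difference, the 2-fluorophenyl member's reaction energy less the (methoxycarbonyl)methyl member's, is itself a reaction energy: that of a formal exchange, the 2-fluorophenyl member's reaction run forwards and the (methoxycarbonyl)methyl member's run backwards.

The (methoxycarbonyl)methyl member's reaction energy shifts by +18.9 kcal/mol between electronic energy and free energy; the 2-fluorophenyl member's shifts by +18.1 kcal/mol; the difference between the two changes by 0.8 kcal/mol, from +5.9 kcal/mol to +5.1 kcal/mol.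

In this class, where 363 pairs of 281 reactions are counted, 0.3 kcal/mol is the median size of a difference's change, 16.9 kcal/mol that of a reaction energy's shift; in eight pairs out of ten the change is 0.8 kcal/mol or less; a lower member can be named in electronic energy in 186 pairs: in free energy the same member is lower in 170, the other in none, and the call is too close in 16; that count includes this pair.

For one more pair from the class, the difference in electronic energy serves as the estimate in free energy, to within 0.8 kcal/mol eight times out of ten; of the 186 ranked pairs the ranking survives in 170; the 0.3 kcal/mol of a difference compares with 16.9 kcal/mol for a reaction energy on its own: at least double; the counts compare one setting with the other and give no verdict on the harmonic treatment.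

In this pair the difference changes by 0.8 kcal/mol, within the rule's 0.8 kcal/mol; in electronic energy as in free energy, the lower reaction energy belongs to the (methoxycarbonyl)methyl member.

How often such an estimate holds was counted on some computed cases of the class; for further cases it may hold less often.

With the geometries unchanged, a better level, ωB97M-V/def2-TZVP, gives electronic reaction energies of -91.4 kcal/mol for the (methoxycarbonyl)methyl member and -87.9 kcal/mol for the 2-fluorophenyl member.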